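`O/[CH:3]=[CH:5]/[CH3:8].C[C:1](C)=[NH:4]`

C3 of the enol `O/[CH:3]=[CH:5]/[CH3:8]` carries the hydroxyl group, and its double-bond partner C5 carries a methyl group, whose carbon is C8; H8 is one of the hydrogens on C8. In the imine `C[C:1](C)=[NH:4]`, C1 carries two methyl groups and N4 carries one hydrogen, with a double bond between C1 and N4.

The fork has two arms, and both channels form C1-C3. They differ in what else N4 bonds to.

Channel 2 is drawn as `O/[CH:3]=[CH:5]/[CH3:8].C[C:1](C)=[NH:4]>>C[C:1](C)([NH2:4])[CH:3](O)[CH:5]=[CH2:8]`. Here C1-C3 forms, N4-H8 forms and C8-H8 breaks. C3-C5 drops to a single bond, C8-C5 rises to a double bond, and C1-N4 drops to a single bond. The reacting atoms form a ring of six atoms at the transition state: C1, C3, C5, C8, H8 and N4. The product, `[CH2:8]=[CH:5][CH:3](O)[C:1](C)(C)[NH2:4]`, is one open-chain molecule, with two hydrogens on N4 and a terminal double bond between C5 and C8.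

Channel 1 is drawn as `C/[CH:5]=[CH:3]/O.C[C:1](C)=[NH:4]>>C[C:1]1(C)[NH:4][C@@H:5](C)[C@@H:3]1O`. C1-C3 forms here too, and the other new bond is N4-C5. C3-C5 and C1-N4 each drop to a single bond, and no hydrogen moves. The reacting atoms form a ring of four atoms at the transition state. The product, `C[C@@H]1NC(C)(C)[C@H]1O`, is a four-membered ring with one nitrogen in it, and it keeps the hydroxyl and methyl groups on neighbouring ring carbons.

From the structures alone, what should separate the two? The forecaster reasoned that the square of four atoms in channel 1 would be a poor arrangement for orbital overlap. The forecaster argued that the polarity there would be mismatched too: C5 should want to give electrons, yet it would have to bond to the electron-rich end of the imine. The forecaster thought that the six-atom ring of channel 2 would suit the electron flow: the shift of H8 from C8 to N4 should run alongside the flow from the enol double bond into C1-C3, and the imine nitrogen should be a good acceptor for that hydrogen. The forecaster expected that channel 2 would have the lower barrier, and it guessed a figure for the gap between the two channels.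

Now the energies. Energies are given in electronic energy at B3LYP-D3/TZVP in the gas phase, unless something else is named, and a barrier is counted from the separate reactants, each as the data set optimised it on its own. The energies are the RGD1 data set's own, at B3LYP-D3/TZVP; the set assigned each saddle point to its reaction with a trained classifier and reports no path followed from any of them at a DFT level; bond orders and charges are ours, at B3LYP-D3(BJ)/def2-SVP on the data set's geometries. The blind forecast that channel 2 would have the lower barrier holds: the barrier in electronic energy at B3LYP-D3/TZVP in the gas phase (above the separate reactants, each as the data set optimised it on its own) on channel 2, 30.0 kcal/mol, is lower than that on channel 1, 70.4 kcal/mol. As to the gap between them, the blind forecast of 8.0 kcal/mol for the gap by which channel 2 would lie below the other, both barriers taken in electronic energy at B3LYP-D3/TZVP in the gas phase (above the separate reactants, each as the data set optimised it on its own), came out 32.4 kcal/mol too small.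

Channel 2 has the lower barrier of the two channels told here, and the barrier in electronic energy at B3LYP-D3/TZVP in the gas phase (above the separate reactants, each as the data set optimised it on its own) of channel 2 lies 40.4 kcal/mol below that of channel 1. The product sides come next: the reaction energy in electronic energy at B3LYP-D3/TZVP in the gas phase (between the molecules of the two sides, each as the data set optimised it on its own) on channel 2, -11.3 kcal/mol, is lower than that on channel 1, -4.0 kcal/mol.

Now the saddle points, one at a time. How far a bond has changed needs a measure. The bond orders are of Wiberg's kind, in the IAO basis, at B3LYP-D3(BJ)/def2-SVP on the data set's geometries.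

The four-atom ring shows lengths of 2.11 Å for C1-C3 and 2.08 Å for N4-C5 at the transition state of channel 1. The two forming bonds have made 35% of their change in bond order on average, with a synchronicity of 0.95 at the transition state of channel 1 beside it. The transition state of channel 1 is early.

The six-atom ring shows lengths of 2.41 Å for C1-C3 and 1.21 Å for N4-H8 and 1.52 Å for C8-H8 at the transition state of channel 2. The three forming and breaking bonds have made 52% of their change in bond order on average, with a synchronicity of 0.77 at the transition state of channel 2 beside it. Bond by bond: at the transition state of channel 2, C1-C3 is less advanced than N4-H8. The breaking bond gets its own comparison: at the transition state of channel 2, C8-H8 is further along than C1-C3, and at the transition state of channel 2, C8-H8 and N4-H8 are about equally far along. The transition state of channel 2 is central.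

Now the two saddle points side by side. The synchronicity at the transition state of channel 2, 0.77, is smaller than that at the transition state of channel 1, 0.95. The bond that both channels form gets the same treatment: C1-C3 at the transition state of channel 1, 2.11 Å, is shorter than that bond at the transition state of channel 2, 2.41 Å.

Does the C1-C3 distance at the transition state go along with the barrier here?

In this pair the lower barrier in electronic energy at B3LYP-D3/TZVP in the gas phase goes with the longer C1-C3 distance at the transition state.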